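Exam question: for the step `Clc1ccccc1S[C:7]([O:9][CH2:2][CH:1]=[CH2:8])=[S:4]>>Clc1ccccc1S[C:7](=[O:9])[S:4][CH2:8][CH:1]=[CH2:2]`, which bonds are made and broken, what is the molecule on each side, and what sits at the reacting atoms? As drawn, from left to right, this step is a [3,3] rearrangement of an O-allylic thiono compound to the S-allylic thiolo compound, drawn as one step. The bond to be made is S4-C8, between the thione sulfur and the alkene end of the allyl group, and the bond to be broken is O9-C2, between the oxygen and the methylene carbon of that group. The reactant is a dithiocarbonate with the allyl group on O9: C2 is its methylene carbon, and the double bond of the allyl group lies between C1 and C8. The product is the isomeric dithiocarbonate with the allyl group on S4: C8 is its methylene carbon, and the double bond of the allyl group lies between C2 and C1. S4-C7 drops to a single bond, and C7-O9 rises to a double bond. C1-C8 drops to a single bond, and C2-C1 rises to a double bond. The six atoms S4, C7, O9, C2, C1 and C8 make up the ring of reacting atoms. C7 also carries a second sulfur atom, and through it a phenyl ring with a chlorine atom ortho to that sulfur. C2, C1 and C8 carry hydrogen alone: two each on C2 and C8, and one on C1. Both reaction energies are differences between the reactant and the product, each at its lowest located minimum, product side less reactant side; the class is one in which one molecule becomes another; the geometries, the harmonic frequencies and the energies all come from one level, B3LYP-D3(BJ)/def2-SVP in the gas phase. For this step the calculation gives a reaction energy of -11.7 kcal/mol in electronic energy and of -12.5 kcal/mol with zero-point energy: its correction is -0.8 kcal/mol. Zero-point energy is what vibrations hold even at absolute zero; the number of molecules stays the same, so no free motion is traded for vibration: the correction comes from vibrations that have grown stiffer or softer. Over all 14,077 computed steps in which one molecule becomes another, whatever their class, none larger than 26 non-hydrogen atoms, the correction has a median of 0.0 kcal/mol, and four in five lie between -0.9 kcal/mol and +1.8 kcal/mol; for any such step of a class not counted here the electronic reaction energy stands as the estimate; margin 1.8 kcal/mol. Among 344 counted steps of this class the median correction is -0.8 kcal/mol; -1.0 kcal/mol to -0.7 kcal/mol holds four in five; this step lies inside that range. The reaction energy with zero-point energy of a further step of this class is estimated by its electronic reaction energy less 0.8 kcal/mol, the margin being 0.2 kcal/mol, that range's farthest reach from its median; both margins are on the correction between the two kinds of energy, neither on the level's own error. This step by the coarser rule: -11.7 kcal/mol unchanged, against -12.5 kcal/mol from the calculation, a gap of 0.8 kcal/mol, inside that rule's margin of 1.8 kcal/mol. The class's rule on this step: -11.7 kcal/mol less 0.8 kcal/mol gives -12.5 kcal/mol, which is the computed value to the tenth; of the two the class's rule lands nearer.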